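Which groups sit on the reacting atoms? On one side stands `C/[N:3]=[N+:9](\C)[N-:7]C(=O)C(F)(F)F`, a chain of three nitrogen atoms. N3 carries a methyl group and is double-bonded to N9. N9 carries another methyl group and the formal positive charge. N7 carries the formal negative charge and a trifluoroacetyl group, bonded through its carbonyl carbon. Beside it stands `N#CC[CH:8]=[CH2:1]`, a terminal alkene. C1 is a methylene end with two hydrogens, and C8 bears one hydrogen and a cyanomethyl group. The product side is a single molecule, `C[N:3]1[N:9](C)[N:7](C(=O)C(F)(F)F)[CH2:1][C@H:8]1CC#N`. The step drawn here, read from left to right, is a 1,3-dipolar cycloaddition of an azimine to an alkene.

Which bonds are new on the product side? Two bonds form. N3-C8 forms between the nitrogen end that carries the methyl group and the alkene carbon that carries the cyanomethyl group. N7-C1 forms between the nitrogen end that carries the trifluoroacetyl group and the methylene end.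

Which double bonds are gone? N3-N9 drops to a single bond, and C8-C1 drops to a single bond.

What does the product look like at the reacting atoms? The product holds a five-membered ring of three nitrogen atoms and two carbon atoms, and it has no formal charges. C8 is a stereocentre, drawn with one configuration, and bears a hydrogen and the cyanomethyl group besides its two ring neighbours, N3 and C1. C1 is a ring methylene between C8 and N7.

The energies are electronic, in the gas phase; by reaction energy is meant the difference between the separate, relaxed molecules of the two sides; one set of geometries, optimised at B3LYP-D3(BJ)/def2-SVP, serves both levels.

This step's reaction energy reads -45.3 kcal/mol at M06-2X/def2-TZVP and -47.1 kcal/mol at ωB97M-V/def2-TZVP, a shift of -1.8 kcal/mol.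

Among the 232 steps counted for this class, the median shift is -2.1 kcal/mol, with eight of ten between -2.6 kcal/mol and -1.2 kcal/mol; this step, one of those counted, lies inside that span.

On a further step of the class, take 2.1 kcal/mol off its reaction energy at M06-2X/def2-TZVP to estimate the one at ωB97M-V/def2-TZVP, usually to within 0.9 kcal/mol (how far the span above reaches from its median); such a margin covers the move from one level to the other and says nothing of the error left at the second.

On this step: -45.3 kcal/mol less 2.1 kcal/mol gives -47.4 kcal/mol; the calculation at ωB97M-V/def2-TZVP has -47.1 kcal/mol, 0.3 kcal/mol away, inside the margin.

How often such an estimate holds was counted on some computed cases of the class; for further cases it may hold less often.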